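The question is how far along its path the saddle point of this step lies, and where that places the step among the others of its class.

At the reactant end of the path, before any bond has started to change, two molecules stand ready, and their reacting atoms carry the labels of this scheme: `N#CC1=CC(=O)[CH:10]=[CH:7]C1=O.C[C:6](=[O:2])[O:8][OH:9]>>N#CC1=CC(=O)[C@H:10]2[C@@H:7](C1=O)[O:9]2.C[C:6]([OH:2])=[O:8]`. As drawn, from left to right, this step is an epoxidation of an alkene by a peracid (the Prilezhaev reaction).

The left-hand molecule, `N#CC1=CC(=O)[CH:10]=[CH:7]C1=O`, is a para-benzoquinone with one cyano group. Its six-membered carbon ring holds two carbonyl groups opposite each other and two ring double bonds. The double bond that reacts lies between C10 and C7. Each of these two carbons bears one hydrogen and is bonded to one ring carbonyl carbon, and neither carries any other group. The cyano group stands on the other ring double bond: the ring carbon that bears it is bonded to the carbonyl carbon next to C7. The carbonyl carbon next to C10 has as its other neighbour a ring carbon that bears a hydrogen.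

The right-hand molecule, `C[C:6](=[O:2])[O:8][OH:9]`, is peracetic acid. A methyl group stands on the carbonyl carbon C6, which bears the doubly bonded oxygen O2 and the singly bonded oxygen O8. O8 is joined to O9, and O9 carries the hydrogen H9.

Now the account of the step. O9 passes from the peracid to the ring double bond: C10-O9 and C7-O9 are new bonds, and C10-C7 drops to a single bond. The peroxide bond O9-O8 breaks. O9-H9 breaks too, and H9 goes over to the carbonyl oxygen, where the new bond H9-O2 forms. In the remaining fragment C6-O2 drops to a single bond and O8-C6 rises to a double bond. Three bonds form and two break in the same step.

The products are `N#CC1=CC(=O)[C@@H:10]2[O:9][C@@H:7]2C1=O` and `C[C:6](=[O:8])[OH:2]`. The first is an epoxide in which O9 bridges C10 and C7, each of which still bears its hydrogen and its carbonyl neighbour. The cyano group and the other ring double bond stay as drawn. The second is acetic acid, in which O2 bears the former H9 and O8 is the carbonyl oxygen on C6.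

A bond's progress is the share made of its change in Wiberg bond order from end to end of the path; the energies, electronic, in the gas phase, at B3LYP-D3(BJ)/def2-SVP, count from the complex of the two partners. 28.7 kcal/mol up to the saddle point, -42.7 kcal/mol from end to end of the path. The saddle point has C10-O9 at 1.95 Å (bond order 0.38), C7-O9 at 1.99 Å (bond order 0.36), H9-O2 at 1.39 Å (bond order 0.29), O9-H9 at 1.09 Å (bond order 0.57) and O9-O8 at 1.88 Å (bond order 0.48). 38%: so far, on the mean, the several forming and breaking bonds have come at the saddle point; over 120 steps of the class, computed alike, the median is 28%, and the middle eight tenths run from 23% to 32%: this step lies over the upper end of that span. These steps split at their median reaction energy, -52.6 kcal/mol: the more downhill half has its saddle points at a median of 27%, the other half at 29%: in this class the bonds have come less far at the saddle points of the more downhill steps; this step is of the less downhill half. Its class beside two others computed alike, in the order of their median reaction energies; each gives that median and the median of how far the bonds have come at the saddle points: this step's own class, 120 steps: -52.6 kcal/mol, 28%; 90 steps of the kind a Wolff rearrangement: -23.2 kcal/mol, 40%; 152 steps of the kind a [1,5]-sigmatropic shift of a silyl group around a cyclopentadiene ring: +1.4 kcal/mol, 51%. Within 5 points of the median of this step's class: there lie eight of ten or more of its steps, and so much a next step of the class has to allow for; less far the more downhill that next step is. At the more reliable ωB97M-V/def2-TZVP the median reaction energy for the Wolff rearrangement would be about -33 kcal/mol in place of -23.2 kcal/mol.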